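I read the groups off the drawing. In `N#CC[N:7]=[N+:8]=[N-:9].C/[CH:2]=[CH:1]\C1CCCC1>>C[C@H:2]1[N:9]=[N:8][N:7](CC#N)[C@H:1]1C1CCCC1`, C1 carries a cyclopentyl ring and C2 carries a methyl group. N7 carries the cyanomethyl group. The alkene is drawn cis, with a substituent on each carbon. Two bonds form, N7-C1 and N9-C2, and the product holds a five-membered ring. The step drawn here, read from left to right, is a 1,3-dipolar cycloaddition of an azide to an alkene.

What height should I look for? The forecaster judged that the alkene was unactivated, with simple alkyl groups on both ends. The addition should then be slower than with a terminal or electron-poor alkene. The forecaster thought the cyanomethyl group would help only marginally through one saturated carbon. It expected a barrier typical of unactivated internal alkenes. Two new carbon-nitrogen sigma bonds would replace a carbon-carbon pi bond and a nitrogen-nitrogen pi bond, so the step should release energy. The forecaster argued that loss of the azide's delocalization would temper that gain.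

I need an energy now. Energies are given in electronic energy at ωB97M-V/def2-TZVP//B3LYP-D3(BJ)/def2-SVP in the gas phase and a barrier is counted from the separated molecules, unless something else is named. The calculation finds a barrier that comes to 17.6 kcal/mol above the separated molecules, in electronic energy at ωB97M-V/def2-TZVP//B3LYP-D3(BJ)/def2-SVP in the gas phase. On the height of this climb, the blind forecast of 23.0 kcal/mol for the barrier in electronic energy above the separated molecules at ωB97M-V/def2-TZVP//B3LYP-D3(BJ)/def2-SVP in the gas phase turned out 5.4 kcal/mol too high.

I keep this saddle point and change the kind of energy, one kind at a time. I take the next kind and get a barrier that comes to 18.9 kcal/mol above the separated molecules, in electronic energy with zero-point energy at ωB97M-V/def2-TZVP//B3LYP-D3(BJ)/def2-SVP in the gas phase. Moving on, I reach a barrier that comes to 18.1 kcal/mol above the separated molecules, in enthalpy at ωB97M-V/def2-TZVP//B3LYP-D3(BJ)/def2-SVP in the gas phase. Then comes a barrier that comes to 33.0 kcal/mol above the separated molecules, in free energy (harmonic, 1 atm) at ωB97M-V/def2-TZVP//B3LYP-D3(BJ)/def2-SVP in the gas phase. The low-mode treatment gives a barrier that comes to 33.3 kcal/mol above the separated molecules, in free energy (low modes after Grimme, 1 atm) at ωB97M-V/def2-TZVP//B3LYP-D3(BJ)/def2-SVP in the gas phase.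

One choice remains, the standard state. For dissolved species, the standard state of a free energy is a reference concentration, the molar one, in place of a reference pressure. With that change I read a barrier that comes to 31.1 kcal/mol above the separated molecules, in free energy (harmonic, 1 M) at ωB97M-V/def2-TZVP//B3LYP-D3(BJ)/def2-SVP in the gas phase. With both changes I arrive at a barrier that comes to 31.4 kcal/mol above the separated molecules, in free energy (low modes after Grimme, 1 M) at ωB97M-V/def2-TZVP//B3LYP-D3(BJ)/def2-SVP in the gas phase.

Now the zero. Everything so far counts from the separated molecules. The two partners can also sit together in a complex. From there, the computed climb is a barrier that comes to 22.0 kcal/mol above the complex of the two partners, in electronic energy at ωB97M-V/def2-TZVP//B3LYP-D3(BJ)/def2-SVP in the gas phase. The same zero yields a barrier that comes to 24.0 kcal/mol above the complex of the two partners, in free energy (low modes after Grimme, 1 atm) at ωB97M-V/def2-TZVP//B3LYP-D3(BJ)/def2-SVP in the gas phase. How far apart do the two zeros lie? Counted from the complex of the two partners the barrier in electronic energy at B3LYP-D3(BJ)/def2-SVP in the gas phase is 6.1 kcal/mol higher than counted from the separated molecules. One caution: in a basis of this size each partner borrows the other's basis functions once the two are close, which lowers the complex and the transition state by a few kcal/mol against the separated molecules (basis-set superposition).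

Where does the step lead? The path has a reaction energy of -29.8 kcal/mol between the minima at the two ends of the path, in electronic energy at ωB97M-V/def2-TZVP//B3LYP-D3(BJ)/def2-SVP in the gas phase. The same path carries a reaction energy of -24.7 kcal/mol between the minima at the two ends of the path, in electronic energy at B3LYP-D3(BJ)/def2-SVP in the gas phase. The two sides show a reaction energy of -36.3 kcal/mol between the separate, relaxed molecules of the two sides, in electronic energy at ωB97M-V/def2-TZVP//B3LYP-D3(BJ)/def2-SVP in the gas phase. The blind forecast of -22.0 kcal/mol for the reaction energy in electronic energy between the separate, relaxed molecules of the two sides at ωB97M-V/def2-TZVP//B3LYP-D3(BJ)/def2-SVP in the gas phase turned out 14.3 kcal/mol too high.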